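The problem as set: `C/[CH:3]=[CH:4]\N.[H]/N=[CH:8]/[O:6]C>>[H]/N=[CH:8]/[C@H:4](N)[C@H:3](C)[O:6]C`. How high is the barrier, and which of the two forming bonds, C8-C4 or O6-C3, is further along at the transition state? For the convention, the level is B3LYP-D3/TZVP in the gas phase and the energies are given in electronic energy, unless something else is named; a barrier is counted from the separate reactants, each as the data set optimised it on its own. The energies are the RGD1 data set's own, at B3LYP-D3/TZVP; the set assigned the saddle point to this reaction with a trained classifier and reports no path followed from it at a DFT level; bond orders and charges are ours, at B3LYP-D3(BJ)/def2-SVP on the data set's geometries.

I read the structures. One reactant is `C/[CH:3]=[CH:4]\N`, an alkene carrying a methyl group on C3 and an amino group on C4. The other is `[H]/N=[CH:8]/[O:6]C`, where C8 is double-bonded to nitrogen and single-bonded to the methoxy oxygen O6. In the product `[H]/N=[CH:8]/[C@H:4](N)[C@H:3](C)[O:6]C`, C8 sits on C4 and O6 sits on C3. That fixes my list of changes. C8-C4 forms. O6-C3 forms. C8-O6 breaks. C4-C3 drops to a single bond. The four reacting atoms close a ring of four at the transition state. One sigma bond is added across one double bond in a single step.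

What would one expect for the height? The forecaster reasoned that a four-centre addition of this kind is electronically disfavoured, so the barrier should be above that of a six-centre step. It thought that the substituents and a partly ionic character would soften this cost. I commit to asking the calculation. It gives a barrier of 60.0 kcal/mol in electronic energy at B3LYP-D3/TZVP in the gas phase (above the separate reactants, each as the data set optimised it on its own). On the height: the blind forecast of 36.0 kcal/mol for the barrier in electronic energy at B3LYP-D3/TZVP in the gas phase (above the separate reactants, each as the data set optimised it on its own) came out 24.0 kcal/mol too low.

I check both sides of the hill. The calculation gives a reaction energy of -7.9 kcal/mol in electronic energy at B3LYP-D3/TZVP in the gas phase (between the molecules of the two sides, each as the data set optimised it on its own). For the back reaction it gives a 67.8 kcal/mol reverse barrier in electronic energy at B3LYP-D3/TZVP in the gas phase (above the product as the data set optimised it on its own).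

Now the shape of the saddle point. The forecaster pictured C8 as the electrophilic carbon, which it thought would take up C4. It argued that positive charge would gather on C3, with a methoxide-like O6 bridging C8 and C3. The forecaster reasoned that O6 would still be partly held by C8, so the new carbon-oxygen contact should be the longer of the two forming distances. I look at the distances. The calculation places C8-C4 at 1.82 Å at the transition state and O6-C3 at 1.95 Å. The breaking bond belongs in the same picture, with C8-O6 at 1.56 Å. On the carbon-carbon distance: the forecast of 2.05 Å for C8-C4 came out 0.23 Å too long. On the carbon-oxygen distance: the forecast of 2.20 Å for O6-C3 came out 0.25 Å too long.

Distances alone do not say how much of each change is made. I need bond orders, and a word on what they are: the bond orders are of Wiberg's kind, in the IAO basis and the charges are IAO charges, at B3LYP-D3(BJ)/def2-SVP on the data set's geometries. For the two forming bonds, the bond order of C8-C4 at the transition state, 0.60, is larger than that of O6-C3, 0.36. As shares of the change, C8-C4 has made 61% of its change in bond order at the transition state, and O6-C3 has made 38% of its change in bond order. For the breaking bond, C8-O6 has made 35% of its change in bond order. The alkene bond shows a bond order of 1.19 for C4-C3. What about the ionic picture? The calculation gives C3 with a charge of 0.09 e and O6 with a charge of -0.37 e. For the ring as a whole it gives a synchronicity of 0.81 at the transition state, and the saddle point is central.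

In short: a barrier of 60.0 kcal/mol in electronic energy at B3LYP-D3/TZVP in the gas phase (above the separate reactants, each as the data set optimised it on its own); C8-C4 further along than O6-C3 at the transition state.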